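`CC[N:8]=[N+:3]=[N-:6].CC[C:4](C)=[CH2:1]>>CC[N:8]1[N:3]=[N:6][CH2:1][C@@:4]1(C)CC` is the reaction as drawn: ethyl azide adds across the terminal double bond of a branched alkene. Two bonds form, N8-C4 and N6-C1, and a ring of five atoms is closed in the product. Of the three azide nitrogens and the two alkene carbons, whose charge changes most on the way to the transition state?

The azide is `CC[N:8]=[N+:3]=[N-:6]`, the alkene `CC[C:4](C)=[CH2:1]` and the ring product `CC[N:8]1[N:3]=[N:6][CH2:1][C@@:4]1(C)CC`. For the two molecules, at the reactant end of the path the two partners lie side by side in one complex.

In e, and in the order reactant end of the path, transition state, product end, the labelled atoms bear these IAO charges, at B3LYP-D3(BJ)/def2-SVP: N8 -0.30, -0.23, -0.12; N3 0.33, 0.17, -0.04; N6 -0.20, -0.18, -0.20; C4 0.04, 0.08, 0.11; C1 -0.33, -0.31, -0.17.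

N3 is the middle nitrogen of the azide, drawn with a formal positive charge between the nitrogen that bears the ethyl group and the terminal nitrogen; among the labelled atoms N3 has become more negative by 0.16 e on the way to the transition state, more than any other. The larger part of the shift in charge on the labelled atoms takes place after the transition state.

Again reactant end, transition state, product end of the path: the Wiberg orders (IAO basis, at B3LYP-D3(BJ)/def2-SVP) of the bonds that change: N8-C4 0.00, 0.29, 0.94; N6-C1 0.00, 0.38, 1.00; N8-N3 1.54, 1.44, 1.16; C4-C1 1.91, 1.52, 0.97; N3-N6 2.30, 2.05, 1.80.

Over the bonds that form or break (N8-C4 and N6-C1), and not over those that only change their order, the synchronicity at the transition state comes to 0.89; at 1 all of them would have gone through the same share of their change in bond order. N6-C1 joins the terminal nitrogen of the azide to the methylene end of the alkene, and N6-C1 makes up 64% of the stretching of the two forming bonds in the transition state's imaginary mode (369i cm-1): the largest share. N3 stays between its two nitrogen neighbours in the ring, and added up over the changing bonds that end at one atom, the Wiberg orders at the reactant end of the path, at the transition state and at the product end come to: N3 (N8-N3 and N3-N6): 3.84, 3.49, 2.96, at the transition state neither lowest nor highest by as much as 0.10.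

For the azide and the alkene to reach the ring of five reacting atoms at the transition state, the calculation gives a barrier of 20.9 kcal/mol in electronic energy above the separated molecules at ωB97M-V/def2-TZVP//B3LYP-D3(BJ)/def2-SVP in the gas phase.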